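On seeing `[CH:7]#[N+:5][CH2-:9].C[C:8]#[C:3]c1cccc([N+](=O)[O-])c1>>C[C:8]1=[C:3](c2cccc([N+](=O)[O-])c2)[CH:7]=[N:5][CH2:9]1`, a forecaster would first expect a very electron-rich dipole that bends easily and should react readily even with an unactivated partner. The step drawn here, read from left to right, is a 1,3-dipolar cycloaddition of a nitrile ylide to an alkyne. Partner A is `[CH:7]#[N+:5][CH2-:9]`, which bears N5, C7 and C9, and partner B is `C[C:8]#[C:3]c1cccc([N+](=O)[O-])c1`, which bears C3 and C8.

The drawing fixes what has to happen. C7-C3 forms and C9-C8 forms in the same step, while the two end carbons of the dipole, C7 and C9, stay joined through N5. The nitrophenyl ring stands on C3, with its nitro group in the meta position, and a methyl group stands on C8. The product is a five-membered ring containing one nitrogen atom. In that ring C8 and C3 are joined by a double bond, and C7 and N5 are joined by another.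

The forecaster reasoned that the nitrophenyl group would lower the empty orbital of the alkyne. It argued that this would strengthen the interaction of a nucleophilic dipole with an electrophilic alkyne. It expected the alkyne to lose some linearity and the ylide to bend further. It thought that the barrier would mainly pay for these changes. It concluded that the climb from the complex of the two partners should be easy.

The forecaster thought, probably mistakenly, that C9 would be the most nucleophilic atom of the dipole, a role that in a nitrile ylide usually falls to the nitrile carbon, here C7. It reasoned that conjugation with the nitroaryl group would concentrate the empty orbital of the alkyne on C8, away from C3. C9-C8 should therefore be the shorter of the forming bonds at the transition state. On the same reasoning, C7-C3 should stay the longer one, slowed by the aryl substituent and a poorer orbital match. The forecaster concluded that an easy climb and long forming bonds would mark an early transition state with a reactant-like geometry.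

The quantities that follow describe one optimised path and nothing beyond it. The saddle point on that path has a single imaginary frequency of 391i cm-1, and the path runs in one stage. The opening question at this structure is the distance across each forming bond. On the side of the aryl group the optimised geometry has C7-C3 at 2.51 Å at the transition state, and the forecast of 2.60 Å for C7-C3 proved 0.09 Å too long, which counts as a hit. On the side of the methyl group the structure shows C9-C8 at 2.38 Å. The forecast of 2.25 Å for C9-C8 proved 0.13 Å too short, which counts as a hit. C9-C8 at the transition state, 2.38 Å, is shorter than C7-C3, 2.51 Å. At the other end of the path the ring is closed, with C7-C3 at 1.48 Å at the product end of the path and C9-C8 at 1.51 Å.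

How is the motion through the saddle point shared out? Of the stretching of the two forming bonds in the imaginary mode, C7-C3 makes up 37%. Of the stretching of the two forming bonds in the imaginary mode, C9-C8 makes up 63%.

Distances leave open how much bonding has developed, and the next measure is electronic. For this measure, the charges are IAO charges and the bond orders are of Wiberg's kind, in the IAO basis, at B3LYP-D3(BJ)/def2-SVP. Across the forming contacts the saddle point carries a C7-C3 bond order of 0.18 at the transition state and a C9-C8 bond order of 0.24. Among the bonds present in the partners from the start, the same structure keeps a C3-C8 bond order of 2.51 and an N5-C9 bond order of 1.45. How far have the new bonds travelled? C7-C3 has covered 17% of the way to its product bond order, and C9-C8 has covered 23% of the way to its product bond order. On average the two forming bonds stand at 20% of their change in bond order. The blind forecast that the transition state would be early holds: this is an early transition state.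

Charge moves between the partners over this stretch of the path. Partner A has given up 0.13 e of charge at the transition state, and partner B has taken up 0.13 e of charge at the transition state. The frontier orbitals are the next item. The calculation places the HOMO of partner A at -5.8 eV at B3LYP-D3(BJ)/def2-SVP and the LUMO of partner A at -0.5 eV at B3LYP-D3(BJ)/def2-SVP. For the other molecule it places the HOMO of partner B at -6.8 eV at B3LYP-D3(BJ)/def2-SVP and the LUMO of partner B at -2.5 eV at B3LYP-D3(BJ)/def2-SVP. The gap from the HOMO of partner A to the LUMO of partner B at B3LYP-D3(BJ)/def2-SVP, 3.2 eV, is smaller than the gap from the HOMO of partner B to the LUMO of partner A at B3LYP-D3(BJ)/def2-SVP, 6.4 eV.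

Energy is the remaining question, and its terms need stating. Unless something else is named, barriers are counted from the complex of the two partners and given in electronic energy, in the gas phase, at ωB97M-V/def2-TZVP//B3LYP-D3(BJ)/def2-SVP. Bringing each partner into its saddle-point shape carries a price. The electronic distortion energy of partner B at B3LYP-D3(BJ)/def2-SVP in the gas phase, 9.0 kcal/mol, is smaller than that of partner A, 10.9 kcal/mol. The 10.9 kcal/mol of electronic energy to distort partner A, the 9.0 kcal/mol of electronic energy to distort partner B and the electronic interaction energy of -11.4 kcal/mol between them add up to the barrier of 8.5 kcal/mol in electronic energy above the separated molecules at B3LYP-D3(BJ)/def2-SVP in the gas phase.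

The medium is treated as a continuum in two further calculations. At B3LYP-D3(BJ)/def2-SVP, in electronic energy, the SMD (solvation model based on density) continuum model of toluene in place of the gas phase raises the barrier, counted from the separated molecules, by 1.3 kcal/mol. At B3LYP-D3(BJ)/def2-SVP, in electronic energy, the SMD (solvation model based on density) continuum model of acetonitrile in place of the gas phase raises the barrier, counted from the separated molecules, by 1.9 kcal/mol.

The step as a whole carries a reaction energy of -89.9 kcal/mol in electronic energy between the minima at the two ends of the path at ωB97M-V/def2-TZVP//B3LYP-D3(BJ)/def2-SVP in the gas phase. What remains is the climb from the complex, for which the calculation gives a barrier of 14.2 kcal/mol in electronic energy above the complex of the two partners at ωB97M-V/def2-TZVP//B3LYP-D3(BJ)/def2-SVP in the gas phase. The blind forecast of 7.0 kcal/mol for the barrier in electronic energy above the complex of the two partners at ωB97M-V/def2-TZVP//B3LYP-D3(BJ)/def2-SVP in the gas phase proved 7.2 kcal/mol too low.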